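Take a look at this step with me: `c1cc[c:4]([N+:5]#[C-:7])c(C2CCC2)c1>>c1cc[c:4]([C:7]#[N:5])c(C2CCC2)c1`. What sits on the reacting atoms? C4 is a carbon of an arene ring, and on the left it carries a two-atom isocyano group, bound through its nitrogen, N5. The terminal atom of that group is the carbon C7. As drawn, N5 bears a formal plus and C7 a formal minus. And what sits next to C4? The adjacent ring carbon holds a cyclobutyl group, a saturated ring of four carbons.

Now read the right-hand side. What has become of the group? It still stands on C4, but it is bound through C7, and N5 is now the terminal atom. That makes it a cyano group, and the formal charges are gone. No atom enters or leaves, so the two structures are isomers. The two atoms of the group stay joined, with a triple bond drawn between them on both sides.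

How many bonds must change, then? Two. C4-C7 forms and C4-N5 breaks, both in the same step. The cyclobutyl group and the arene ring are drawn unchanged from left to right. The whole event is confined to one ring carbon and the two atoms of the group. How high is the pass between these two structures?

Energies are electronic, at B3LYP-D3(BJ)/def2-SVP; the barrier is counted from the minimum at the reactant end of the path; each number in a solvent rests on single points at the gas-phase geometries and is set against the gas phase; 0.5 kcal/mol or less counts as about the same. For this exchange of ends on C4, the calculation finds a barrier of 41.3 kcal/mol in the gas phase. The conductor-like model raises the barrier by 0.3 kcal/mol in acetonitrile and raises it by 0.2 kcal/mol in toluene: both count as about the same as in the gas phase. The cyclobutyl group stands on the ring carbon next to C4 in both structures. SMD lowers the barrier by 0.3 kcal/mol in acetonitrile and lowers it by 0.1 kcal/mol in toluene: both count as about the same as in the gas phase. Between the conductor-like model and SMD the barrier differs most for acetonitrile: by 0.6 kcal/mol, SMD's being the lower. The charges are IAO charges. The labelled atoms are C4, the ring carbon that bears the group, N5, the nitrogen of the group, and C7, the carbon of the group; at these atoms C4-C7 forms and C4-N5 breaks. Signs aside, the labelled atoms bear about as much charge at the transition state as at the reactant end of the path. Take 100 steps computed alike whose labelled atoms bear about as much charge, signs aside, at the transition state: acetonitrile in the conductor-like model lowers the barrier in 51 of them, leaves it about the same in 33 and raises it in 16; this step is among the 33 with about the same barrier; in SMD acetonitrile leaves this step's barrier about the same.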